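I start from the drawing: `COc1ccccc1[C:8]1=[C:9](Cl)[C:7](=[O:3])[C:1](=[O:4])[O:5]1>>COc1ccccc1[C:8]([C:9](Cl)=[C:7]=[O:3])=[O:5].[C-:1]#[O+:4]`. On the left stands a five-membered ring of O5, C1, C7, C9 and C8. C8 carries the aryl ring with its methoxy group, and C8 is also bonded to the ring oxygen O5. C9, next to it, carries the chlorine. C7 is a ketone carbon with O3 on it. C1 is the second carbonyl carbon, with O4 on it, and it sits between C7 and O5. So C1 has two ring neighbours, and it must part from both to leave with O4.

The step drawn here, read from left to right, is a loss of carbon monoxide from a furan-2,3-dione to an alpha-oxoketene.

Now I read the two sides against each other. Two bonds break: O5-C1 and C1-C7. C1 and O4 leave as carbon monoxide, and C1-O4 rises to a triple bond. O5-C8 rises to a double bond. C7-C9 rises to a double bond. C9-C8 drops to a single bond. The chlorine stays on C9, and the aryl ring stays on C8.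

The saddle point and the minima on both sides were optimised at B3LYP-D3(BJ)/def2-SVP. Every other level here is a single point on those geometries. What does a change of level do to the barrier of this step? How high is that barrier at each level? And what does the reaction energy come to?

Barriers are counted from the reactant at its lowest located minimum; unless something else is named they are given in electronic energy, in the gas phase, at B3LYP-D3(BJ)/def2-SVP.

I take the shifts before any barrier, starting from the level of the geometries. In electronic energy in the gas phase, the change from B3LYP-D3(BJ)/def2-SVP to B3LYP/6-31G(d)//B3LYP-D3(BJ)/def2-SVP moves the barrier, counted from the reactant at its lowest located minimum, by 0.1 kcal/mol, which counts as about the same. The second single point comes next, and in electronic energy in the gas phase, the change from B3LYP-D3(BJ)/def2-SVP to B3LYP/def2-SVP//B3LYP-D3(BJ)/def2-SVP moves the barrier, counted from the reactant at its lowest located minimum, by 0.9 kcal/mol, which counts as about the same.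

Now the barriers themselves, in the same order. For this loss of carbon monoxide, the calculation gives a 33.4 kcal/mol barrier in electronic energy above the reactant at its lowest located minimum at B3LYP-D3(BJ)/def2-SVP in the gas phase. The first single point carries a 33.5 kcal/mol barrier in electronic energy above the reactant at its lowest located minimum at B3LYP/6-31G(d)//B3LYP-D3(BJ)/def2-SVP in the gas phase. The second single point carries a 34.3 kcal/mol barrier in electronic energy above the reactant at its lowest located minimum at B3LYP/def2-SVP//B3LYP-D3(BJ)/def2-SVP in the gas phase.

I turn to the other end of the path, where the alpha-oxoketene and carbon monoxide stand apart. The optimised structures yield a reaction energy of 25.9 kcal/mol in electronic energy between the separate, relaxed molecules of the two sides at B3LYP-D3(BJ)/def2-SVP in the gas phase. The first single point brings a reaction energy of 22.9 kcal/mol in electronic energy between the separate, relaxed molecules of the two sides at B3LYP/6-31G(d)//B3LYP-D3(BJ)/def2-SVP in the gas phase. The second single point brings a reaction energy of 23.1 kcal/mol in electronic energy between the separate, relaxed molecules of the two sides at B3LYP/def2-SVP//B3LYP-D3(BJ)/def2-SVP in the gas phase.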